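Two molecules meet here: a diazo compound made of a methylene end and two nitrogens in a row, and a five-membered cyclic imide with a ring double bond between its two carbonyl groups and a cyclopropyl group on its nitrogen. The whole change is `[CH2:9]=[N+:4]=[N-:6].O=C1N(C2CC2)C(=O)[CH:8]=[CH:5]1>>O=C1N(C2CC2)C(=O)[C@@H:8]2[N:6]=[N:4][CH2:9][C@H:5]12`. Two bonds form, C9-C5 and N6-C8, and a new five-membered ring is fused onto the imide ring. In the calculation, at the reactant end of the path the two partners lie side by side in one complex.

Reactant end of the path, transition state, product end: in that order, the Wiberg orders (IAO basis, at B3LYP-D3(BJ)/def2-SVP) of the bonds that change: C9-C5 0.01, 0.37, 0.98; N6-C8 0.01, 0.24, 0.96; C9-N4 1.47, 1.29, 1.00; C5-C8 1.85, 1.51, 0.99; N4-N6 2.34, 2.33, 1.98.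

The synchronicity at the transition state is 0.80: it is counted only over the bonds that form or break (C9-C5 and N6-C8), not over those that only change their order, and 1 would mean that all of them have gone through the same share of their change in bond order.

The transition state has a single imaginary frequency of 417i cm-1; of the stretching of the two forming bonds in that mode C9-C5 makes up the largest share, 71%.

Atom by atom, the IAO charge, at B3LYP-D3(BJ)/def2-SVP, in e at the reactant end of the path, the transition state, the product end: C9 -0.41, -0.26, -0.18; N4 0.23, 0.15, -0.09; N6 -0.15, -0.05, -0.10; C5 -0.16, -0.18, -0.19; C8 -0.16, -0.24, -0.10.

C9 is the methylene carbon of the diazo compound, joined to the central nitrogen N4 on one side and bound in the product to the ring carbon C5 on the other. For this methylene carbon, among the labelled atoms C9 has become more positive by 0.15 e on the way to the transition state, more than any other.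

Reactant end of the path, transition state, product end: in that order, the sum of the Wiberg orders of the changing bonds that end at one atom: C9 (C9-C5 and C9-N4): 1.48, 1.66, 1.98, the transition state's neither the lowest nor the highest of the three by as much as 0.10.

For the imide double bond and the diazo group to reach the five-atom ring of the transition state, the calculation finds an 8.0 kcal/mol barrier in electronic energy above the separated molecules at ωB97M-V/def2-TZVP//B3LYP-D3(BJ)/def2-SVP in the gas phase.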